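`CCC(=O)/[CH:9]=[CH:5]/[CH:2]=[CH:7]\[CH:6]=[CH2:3]`

A: One bond has to be made: C3-C9 forms, and that ties the two ends of the triene `[CH2:3]=[CH:6]/[CH:7]=[CH:2]\[CH:5]=[CH:9]\C(=O)CC` into the ring of `CCC(=O)[C@H:9]1[CH:5]=[CH:2][CH:7]=[CH:6][CH2:3]1`. No bond is marked as breaking. Around the chain, C3-C6, C7-C2 and C5-C9 each drop to a single bond, while C6-C7 and C2-C5 each rise to a double bond.

B: C9 carries the propanoyl group, and C3 is the methylene end. Is the product ring six-membered?

A: Yes, as drawn: C9, C3, C6, C7, C2, C5. The ketone stays outside it, on the ring carbon that becomes a stereocentre.

B: And the shape at the saddle point?

A: The calculation has the ketone's carbonyl group as s-cis to the reacting C5-C9 double bond.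

B: Then the energies. How high is the barrier, and how much does the number depend on the level that is asked? State your convention before anything else.

A: Here it is: unless something else is named, an energy here is an electronic energy at B3LYP-D3(BJ)/def2-SVP in the gas phase, and a barrier is counted from the reactant at its lowest located minimum. The saddle point and both minima were optimised there, and every other level is a single point on those structures.

B: Start with the geometry's own level.

A: For the ring closure the calculation finds a 28.6 kcal/mol barrier in electronic energy above the reactant at its lowest located minimum at B3LYP-D3(BJ)/def2-SVP in the gas phase. Across the step it has a reaction energy in electronic energy between the separate, relaxed molecules of the two sides at B3LYP-D3(BJ)/def2-SVP in the gas phase that comes to -11.5 kcal/mol.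

B: Now the version whose name lacks the dispersion term. Which way is the shift?

A: The single points yield a 31.8 kcal/mol barrier in electronic energy above the reactant at its lowest located minimum at B3LYP/def2-SVP//B3LYP-D3(BJ)/def2-SVP in the gas phase. As for the shift, going from B3LYP-D3(BJ)/def2-SVP to B3LYP/def2-SVP//B3LYP-D3(BJ)/def2-SVP, in electronic energy in the gas phase, raises the barrier, counted from the reactant at its lowest located minimum, by 3.1 kcal/mol.

B: What of the reaction energy there?

A: The same single points come with a reaction energy in electronic energy between the separate, relaxed molecules of the two sides at B3LYP/def2-SVP//B3LYP-D3(BJ)/def2-SVP in the gas phase that comes to -7.8 kcal/mol.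

B: Next name, then, in the small basis set.

A: That one returns a 27.3 kcal/mol barrier in electronic energy above the reactant at its lowest located minimum at PBE0-D3(BJ)/def2-SVP//B3LYP-D3(BJ)/def2-SVP in the gas phase. Against the geometry's own level, going from B3LYP-D3(BJ)/def2-SVP to PBE0-D3(BJ)/def2-SVP//B3LYP-D3(BJ)/def2-SVP, in electronic energy in the gas phase, lowers the barrier, counted from the reactant at its lowest located minimum, by 1.4 kcal/mol.

B: And its partner in the other basis set?

A: Going from B3LYP-D3(BJ)/def2-SVP to PBE0-D3(BJ)/def2-TZVP//B3LYP-D3(BJ)/def2-SVP, in electronic energy in the gas phase, moves the barrier, counted from the reactant at its lowest located minimum, by 1.0 kcal/mol, which counts as about the same.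

B: One name remains. What does it say of this saddle point?

A: It puts the closure at a 30.5 kcal/mol barrier in electronic energy above the reactant at its lowest located minimum at M06-2X/def2-TZVP//B3LYP-D3(BJ)/def2-SVP in the gas phase.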